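The reaction of the acetamido member is drawn as `Fc1c(F)c(F)c([N:4]=[N+:3]=[N-:5])c(F)c1F.CC(=O)N[C:9](C)=[CH2:8]>>CC(=O)N[C@@:9]1(C)[N:5]=[N:3][N:4](c2c(F)c(F)c(F)c(F)c2F)[CH2:8]1`, and that of the acetyl member as `Fc1c(F)c(F)c([N:4]=[N+:3]=[N-:5])c(F)c1F.CC(=O)[C:9](C)=[CH2:8]>>CC(=O)[C@:9]1(C)[N:5]=[N:3][N:4](c2c(F)c(F)c(F)c(F)c2F)[CH2:8]1`. In both, N4 of the azide bears a pentafluorophenyl ring, and N5 is the terminal nitrogen. C8 is a methylene end, while C9 bears a methyl group and the group that varies. In the acetamido member C9 is bonded to the nitrogen of that group; in the acetyl member it is bonded to the carbonyl carbon. Two bonds form, N4-C8 and N5-C9, and C8-C9 and N3-N4 each drop to a single bond. The varied group thus sits directly on a reacting atom, and the product ring holds five atoms.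

From the structures one would expect the perfluorinated ring to pull electron density out of the azide, but the forecaster mistook N4 for the electrophilic end, which is in fact the terminal nitrogen, N5. Such an azide should pair best with an electron-rich alkene. The forecaster reasoned that the acetamido nitrogen would donate its lone pair, raise the occupied orbital of the alkene and stabilise positive character on C9. It expected a matched pairing and a comparatively low barrier. The forecaster judged that the acetyl group would withdraw electron density, and it expected a poor orbital match with the azide. Placing N5 on the carbon with the carbonyl was mistakenly thought to be the less favourable sense for this alkene, though it is the usual sense for an azide adding to an enone. The forecaster concluded that the acetyl member would carry the higher barrier, and it expected a clear gap between the two.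

Energies are given in electronic energy at ωB97M-V/def2-TZVP//B3LYP-D3(BJ)/def2-SVP in the gas phase and a barrier is counted from the complex of the two partners, unless something else is named. The blind forecast that the acetamido member would have the lower barrier does not hold: the barrier in electronic energy above the complex of the two partners at ωB97M-V/def2-TZVP//B3LYP-D3(BJ)/def2-SVP in the gas phase for the acetamido member, 26.8 kcal/mol, is higher than that for the acetyl member, 24.3 kcal/mol. On the size of the gap, the blind forecast of 5.0 kcal/mol for the gap by which the acetamido member would lie below the other, both barriers taken in electronic energy above the complex of the two partners at ωB97M-V/def2-TZVP//B3LYP-D3(BJ)/def2-SVP in the gas phase, came out 7.5 kcal/mol too large. Taken from one member to the other, the barrier in electronic energy above the complex of the two partners at ωB97M-V/def2-TZVP//B3LYP-D3(BJ)/def2-SVP in the gas phase of the acetamido member lies 2.5 kcal/mol above that of the acetyl member.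

Next stand the transition states. In both members the reacting atoms form a ring of five atoms there, and the acetyl member has its carbonyl group s-cis, with the oxygen on the same side of its bond to C9 as the double bond C8-C9. The varied group stands on C9. The bonds to ask about are N5-C9 and N4-C8. By bond order is meant the Wiberg bond order in the IAO basis, at B3LYP-D3(BJ)/def2-SVP. N4-C8 and N5-C9 are about equally far along at the transition state of the acetamido member. Set side by side, the two members are about the same in the mean share of their change in bond order that the two forming bonds have made, the share of its change in bond order that N4-C8 has made, the share of its change in bond order that N5-C9 has made and the synchronicity, all at the transition state. Along the path, the transition state is early in both members. Where the step ends, the reaction energy in electronic energy between the minima at the two ends of the path at ωB97M-V/def2-TZVP//B3LYP-D3(BJ)/def2-SVP in the gas phase for the acetamido member, -22.7 kcal/mol, is lower than that for the acetyl member, -21.1 kcal/mol.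

A second set of barriers completes the comparison. The calculation gives a 23.1 kcal/mol barrier in electronic energy above the complex of the two partners at B3LYP-D3(BJ)/def2-SVP in the gas phase for the acetamido member. Beside it stands a 21.4 kcal/mol barrier in electronic energy above the complex of the two partners at B3LYP-D3(BJ)/def2-SVP in the gas phase for the acetyl member.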